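A: For `N(c1nc(c[n:1]c1)C(=O)N)CCCc1ccccc1.C[CH2:3][Br:5]>>C(CCc1ccccc1)Nc1c[n+:1](cc(n1)C(=O)N)[CH2:3]C.[Br-:5]`, what do the two bonds at C3 look like at the transition state, and what does the step cost?

B: Begin with the drawing. Which bonds change?

A: Two of them: N1-C3 forms and C3-Br5 breaks. The change drawn is a substitution of halide by the ring nitrogen of a pyridine-type heteroarene.

B: What sits on or next to the reacting atoms?

A: The drawn ring has six atoms, two of them nitrogen. N1 carries no substituent in the reactant; in the product it bears the ethyl group and a formal positive charge. The ring carbons on either side of N1 carry only hydrogen. The amide group and the amine side chain, which ends in a phenyl ring, stand on the two carbons flanking the other ring nitrogen. C3 carries a methyl group and two hydrogens.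

B: What are the lengths at the saddle point, and what is the angle at C3?

A: The computed structure has lengths of 1.93 Å for N1-C3 and 2.56 Å for C3-Br5 in the transition state, with N1-C3-Br5 at 162° at the transition state. Beside that picture stand a C3-Br5 distance of 1.96 Å at the path's reactant end and an N1-C3 distance of 1.48 Å at the end of the path. Here, bond orders (Wiberg) and charges are those of GFN2-xTB.

B: And the values for N1-C3 and C3-Br5?

A: The transition state shows an N1-C3 bond order of 0.40 in the transition structure and a C3-Br5 bond order of 0.46.

B: Which partner gives electrons?

A: The substrate has given up charge at the saddle point, and the bromoethane has taken up charge at the saddle point.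

B: How high is the step, then?

A: The neural network potential OrbMol v2 provided energies and structures. In what comes next, counting starts at the separated molecules, in gas-phase electronic energy, if nothing else is said. The computation finds a barrier of 30.8 kcal/mol. A single starting conformer lies behind the barrier. The potential aims to copy ωB97M-V in def2-TZVPD.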